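In the step `CC(C)/[CH:3]=[S+:4]/[O-:7].CC(C)O[CH:6]=[CH2:1]>>CC(C)O[C@H:6]1[O:7][S:4][C@H:3](C(C)C)[CH2:1]1`, which bonds change between which atoms, how far is the barrier corrected, and what margin does that leave for a further step of the class?

On the sulfine, C3 bears an isopropyl group and one hydrogen and is doubly bonded to S4, which carries a formal positive charge and a single bond to O7, which carries a formal negative charge. On the alkene, C6 bears one hydrogen and an isopropoxy group through its oxygen, and its double-bond partner C1 is a methylene end. As drawn, from left to right, this step is a 1,3-dipolar cycloaddition of a sulfine (a thiocarbonyl oxide) to an alkene. This sulfine has two forms, and this step starts from the one with the larger group on carbon across from the oxygen; its barrier and reaction energy count from that form alone. Two bonds form: C3-C1 joins the sulfine carbon to the methylene end, and O7-C6 joins the sulfine oxygen to the alkene carbon that bears the isopropoxy group. C3-S4 drops to a single bond, and C1-C6 drops to a single bond. At the transition state the reacting atoms form a ring of five atoms, and it is exo, with isopropoxy as the reference group. The neutral product has a new five-membered ring, in which S4 links C3 to O7, C1 is a methylene group, and C3 and C6 are stereocentres, each with one hydrogen and its original group.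

One level throughout, B3LYP-D3(BJ)/def2-SVP, geometries and harmonic frequencies included; 298.15 K, ideal gases at 1 atm each; in this class two molecules meet at the saddle point; each barrier is taken from the separated molecules. To the electronic barrier are added the changes in zero-point energy and thermal enthalpy and the entropy term, which is minus the temperature times the change in entropy. This step's barrier is 2.7 kcal/mol in electronic energy and 16.2 kcal/mol in free energy: a correction of +13.5 kcal/mol. Taken alone the entropy term amounts to +12.7 kcal/mol; joining two freely moving molecules into one unit at the saddle point trades translation and rotation for vibration. Four in five of 491 counted steps of the class show a correction from +14.0 kcal/mol to +15.8 kcal/mol, median +14.9 kcal/mol; this step's correction lies under that range. Adding 14.9 kcal/mol to the electronic barrier of each of these steps gave the one in free energy to within 0.9 kcal/mol in at least four cases in five: the margin to keep. The rule's answer for this step is 17.6 kcal/mol, the calculated barrier 16.2 kcal/mol; they part by 1.4 kcal/mol: outside the margin. Oxidised sulfur needs a larger basis than def2-SVP. B3LYP-D3(BJ)/def2-SVP puts this step's electronic barrier too low: on the same geometries ωB97M-V/def2-TZVP gives 14.1 kcal/mol.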